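`CC[N+:1](=[CH2:2])[O-:7].C/[N:5]=[CH:8]/CC(F)(F)F>>CC[N:1]1[CH2:2][N:5](C)[C@@H:8](CC(F)(F)F)[O:7]1`

`CC[N+:1](=[CH2:2])[O-:7].C/[N:5]=[CH:8]/CC(F)F>>CC[N:1]1[CH2:2][N:5](C)[C@H:8](CC(F)F)[O:7]1`

Taken from left to right as drawn, the one reaction is a 1,3-dipolar cycloaddition of a nitrone to an imine and so is the other.

Both the trifluoromethyl member and the difluoromethyl member have the same nitrone on the left-hand side: N1 carries the ethyl group and the positive formal charge, and it is doubly bonded to the methylene carbon C2 and singly bonded to the negatively charged O7. Beside the nitrone stands, in each member, an imine with a methyl group on N5 and a double bond between N5 and C8. The right-hand side of each member is one uncharged molecule, a five-membered ring of N1, C2, N5, C8 and O7. Two bonds are new there: C2-N5 forms and O7-C8 forms. C2-N1 drops to a single bond, and N5-C8 drops to a single bond, and the formal charges on N1 and O7 are gone. The one changed group is the end of the chain on C8: a trifluoromethyl group in the trifluoromethyl member, a difluoromethyl group in the difluoromethyl member. On both sides of each reaction, one methylene carbon stands between this group and C8, so the group sits on no atom whose bonds change and next to none.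

Lower means more negative or less positive, and a lower member is named only where the two differ by more than 1.0 kcal/mol; reactants and products keep their gas-phase structures, and the solvent model is applied to these in a single-point calculation; what is compared throughout is the electronic reaction energy at B3LYP-D3(BJ)/def2-SVP; a reaction energy is, for both members, the difference between the separate, relaxed molecules of the two sides, left-hand side subtracted from right-hand side.

In the gas phase, -23.6 kcal/mol is computed as the reaction energy of the trifluoromethyl member, -24.8 kcal/mol as that of the difluoromethyl member: the difluoromethyl member is lower in reaction energy by 1.2 kcal/mol.

In a conductor-like polarizable continuum model of toluene the reaction energy of the trifluoromethyl member is -21.2 kcal/mol and that of the difluoromethyl member -21.9 kcal/mol; the two differ by 0.7 kcal/mol: too close to call.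

The difference, the difluoromethyl member's reaction energy less the trifluoromethyl member's, is what a formal exchange would cost or give: the difluoromethyl member's reaction forwards together with the trifluoromethyl member's backwards.

The shifts from the gas phase to the conductor-like model of toluene are +2.4 kcal/mol (the trifluoromethyl member) and +2.9 kcal/mol (the difluoromethyl member); with its sign, the difference is -1.2 kcal/mol before and -0.7 kcal/mol after the change, 0.5 kcal/mol apart.

The count for this class covers 30 pairs built from 44 reactions: 0.2 kcal/mol is the median size of a difference's change, 2.5 kcal/mol that of a reaction energy's shift; in eight pairs out of ten the change is 0.3 kcal/mol or less; a lower member can be named in the gas phase in 23 pairs: in the conductor-like model of toluene the same member is lower in 21, the other in none, and the call is too close in 2; this pair was itself counted.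

On a further pair from this class, the difference in the gas phase is kept as the estimate in the conductor-like model of toluene, with 0.3 kcal/mol either way covering eight cases out of ten; the lower member stays the lower in 21 of 23 pairs that can be ranked; the 0.2 kcal/mol of a difference compares with 2.5 kcal/mol for a reaction energy on its own: at least double; whether the continuum model is right in itself, these counts do not say.

This pair: a change of 0.5 kcal/mol in the difference, outside the 0.3 kcal/mol that covers eight pairs in ten; the difluoromethyl member lies lower in the gas phase, while in the conductor-like model of toluene no lower member can be named.

How often such an estimate holds was counted on some computed cases of the class; for further cases it may hold less often.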